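`N#C/[CH:1]=[CH:5]\[CH:7]=[CH2:2].N#C/[CH:9]=[CH:3]/Cl`

We start where the forecaster started, with both molecules drawn side by side and nothing else to go on. The forecaster reasoned that a cyano group on each partner, plus a chlorine on one of them, would leave both short of electrons. It reasoned that the orbital gap behind the addition would therefore be wide. The forecaster thought that the cyano group lying on the same side as the chain would make the bent shape needed for bonding costly to reach. From these points a barrier above that of plain hydrocarbon partners was expected. On the new bonds, the forecaster argued that C1 and C9 each carry a cyano group, so that this contact should be the longer of the two. The forecaster judged that C2 is an unsubstituted chain end and that C3 would carry the larger share of the accepting orbital, so that C2-C3 should be the tighter contact. For the place of the saddle point along the path, the forecaster concluded that it should lie midway.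

Now let us put names on the board: partner A is `[CH2:2]=[CH:7]/[CH:5]=[CH:1]\C#N`, which bears C1, C2, C5 and C7, and partner B is `N#C/[CH:9]=[CH:3]/Cl`, which bears C3 and C9. As drawn, the whole reaction is `N#C/[CH:1]=[CH:5]\[CH:7]=[CH2:2].N#C/[CH:9]=[CH:3]/Cl>>N#C[C@H:1]1[CH:5]=[CH:7][CH2:2][C@H:3](Cl)[C@H:9]1C#N`. Two bonds form, C2-C3 and C1-C9, and a six-membered carbon ring results. In the drawn structures C2-C7 drops to a single bond, C5-C1 drops to a single bond, C3-C9 drops to a single bond, and C7-C5 rises to a double bond. The reacting atoms form a ring of six atoms at the saddle point, and the arrangement is exo.

Geometry comes ahead of energy on our board. At the unsubstituted end of partner A the optimised structure has a C2-C3 distance of 2.06 Å at the transition state. On that contact, the forecast of 2.15 Å for C2-C3 came out 0.09 Å too long, which counts as a hit. We move to the other end, where both carbons bear a cyano group, and there we find a C1-C9 distance of 2.54 Å. The forecast of 2.38 Å for C1-C9 came out 0.16 Å too short.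

What do the distances mean in terms of bonding? A word on definitions is due here: the charges are IAO charges and the bond orders are of Wiberg's kind, in the IAO basis, at B3LYP-D3(BJ)/def2-SVP. With that settled, the bond order of C2-C3 at the transition state, 0.47, is larger than that of C1-C9, 0.25. Counted as progress, C2-C3 has made 47% of its change in bond order at the transition state, and C1-C9 has made 27% of its change in bond order. We can also write down the mean: on average the two forming bonds stand at 37% of their change in bond order. As for where the saddle point sits, the blind forecast that the transition state would be central does not hold: the transition state is early.

The orbitals are next on the board. The calculation finds a gap of 5.1 eV from the HOMO of partner A to the LUMO of partner B at B3LYP-D3(BJ)/def2-SVP, and the gap from the HOMO of partner B to the LUMO of partner A at B3LYP-D3(BJ)/def2-SVP, 5.4 eV, is larger than the gap from the HOMO of partner A to the LUMO of partner B at B3LYP-D3(BJ)/def2-SVP, 5.1 eV. For the flow of charge between the two, partner A has given up 0.07 e of charge at the transition state.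

Then the energies, and we fix the convention once: what follows is electronic energy at ωB97X-D/def2-SVP on geometries from B3LYP-D3(BJ)/def2-SVP in the gas phase wherever nothing else is named, with each barrier counted from the separated molecules. We look at what it costs to bend each molecule into its shape at the saddle point: the electronic distortion energy of partner A at B3LYP-D3(BJ)/def2-SVP in the gas phase, 22.2 kcal/mol, is larger than that of partner B, 14.8 kcal/mol. The ledger closes neatly, in that the 22.2 kcal/mol of electronic energy to distort partner A, the 14.8 kcal/mol of electronic energy to distort partner B and the electronic interaction energy of -16.6 kcal/mol between them add up to the barrier of 20.4 kcal/mol in electronic energy above the separated molecules at B3LYP-D3(BJ)/def2-SVP in the gas phase. How high is the climb at the level that was asked about? For that we write a barrier of 25.2 kcal/mol in electronic energy above the separated molecules at ωB97X-D/def2-SVP//B3LYP-D3(BJ)/def2-SVP in the gas phase. Set against that number, the blind forecast of 28.0 kcal/mol for the barrier in electronic energy above the separated molecules at ωB97X-D/def2-SVP//B3LYP-D3(BJ)/def2-SVP in the gas phase came out 2.8 kcal/mol too high.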